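`CC/[CH:6]=[CH:5]/[CH:3]=[CH2:7].C[C:1](C)=[CH:8][N+](=O)[O-]`

Six atoms make up the ring in which the bonds change at the saddle point of this step: C1, C8, C7, C3, C5 and C6. The reaction as drawn is `CC/[CH:6]=[CH:5]/[CH:3]=[CH2:7].C[C:1](C)=[CH:8][N+](=O)[O-]>>CC[C@@H:6]1[CH:5]=[CH:3][CH2:7][C@H:8]([N+](=O)[O-])[C:1]1(C)C`. As drawn, from left to right, this step is a Diels-Alder reaction.

On the left stand two open-chain molecules. One is a chain of four carbons, C6, C5, C3 and C7, with two double bonds; C7 is a methylene end and C6 bears an ethyl group. The other has one carbon-carbon double bond, C8-C1, with two methyl groups on C1 and the nitro group on C8. On the right C7 is joined to C8 and C6 to C1, so a ring of six carbons closes. C7-C8 and C6-C1 are new bonds. C3-C5 rises to a double bond, while C7-C3, C5-C6 and C8-C1 each drop to a single bond.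

This saddle point has the endo shape, with the nitro group as the reference group. It and the minima on both sides were optimised at B3LYP-D3(BJ)/def2-SVP, and every other level here is a single point on those geometries. What barrier does the geometry's own level give? What does going to each other level do to that number, for this one saddle point? And what do the same levels give for the reaction energy? Energies are given in electronic energy at B3LYP-D3(BJ)/def2-SVP in the gas phase and a barrier is counted from the separated molecules, unless something else is named.

The shifts come first, each counted from the geometry's own level. Two of the other levels keep its basis set. For the first of them, from B3LYP-D3(BJ)/def2-SVP to B3LYP/def2-SVP//B3LYP-D3(BJ)/def2-SVP the barrier, counted from the separated molecules, rises by 13.2 kcal/mol; both barriers are in electronic energy in the gas phase. For the second, from B3LYP-D3(BJ)/def2-SVP to PBE0-D3(BJ)/def2-SVP//B3LYP-D3(BJ)/def2-SVP the barrier, counted from the separated molecules, falls by 1.4 kcal/mol; both barriers are in electronic energy in the gas phase. Three levels also carry another basis set. With the first of these, from B3LYP-D3(BJ)/def2-SVP to M06-2X/6-311+G(d,p)//B3LYP-D3(BJ)/def2-SVP the barrier, counted from the separated molecules, rises by 3.0 kcal/mol; both barriers are in electronic energy in the gas phase. For the next, from B3LYP-D3(BJ)/def2-SVP to ωB97X-D/def2-TZVP//B3LYP-D3(BJ)/def2-SVP the barrier, counted from the separated molecules, rises by 8.0 kcal/mol; both barriers are in electronic energy in the gas phase. For the third, from B3LYP-D3(BJ)/def2-SVP to ωB97M-V/def2-TZVP//B3LYP-D3(BJ)/def2-SVP the barrier, counted from the separated molecules, rises by 6.4 kcal/mol; both barriers are in electronic energy in the gas phase.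

Now the barriers themselves, in the same order, opening with the reference. The optimised structures give a 15.5 kcal/mol barrier in electronic energy above the separated molecules at B3LYP-D3(BJ)/def2-SVP in the gas phase. Single points on them give a 28.7 kcal/mol barrier in electronic energy above the separated molecules at B3LYP/def2-SVP//B3LYP-D3(BJ)/def2-SVP in the gas phase and a 14.1 kcal/mol barrier in electronic energy above the separated molecules at PBE0-D3(BJ)/def2-SVP//B3LYP-D3(BJ)/def2-SVP in the gas phase. With another basis set the step has an 18.5 kcal/mol barrier in electronic energy above the separated molecules at M06-2X/6-311+G(d,p)//B3LYP-D3(BJ)/def2-SVP in the gas phase. The remaining two levels give a 23.5 kcal/mol barrier in electronic energy above the separated molecules at ωB97X-D/def2-TZVP//B3LYP-D3(BJ)/def2-SVP in the gas phase and a 21.9 kcal/mol barrier in electronic energy above the separated molecules at ωB97M-V/def2-TZVP//B3LYP-D3(BJ)/def2-SVP in the gas phase.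

The two sides of the reaction remain, the ring product against the two open-chain molecules. The geometry's own level gives a reaction energy of -41.7 kcal/mol in electronic energy between the separate, relaxed molecules of the two sides at B3LYP-D3(BJ)/def2-SVP in the gas phase. The two single-point levels with its basis set give a reaction energy of -29.1 kcal/mol in electronic energy between the separate, relaxed molecules of the two sides at B3LYP/def2-SVP//B3LYP-D3(BJ)/def2-SVP in the gas phase and a reaction energy of -51.3 kcal/mol in electronic energy between the separate, relaxed molecules of the two sides at PBE0-D3(BJ)/def2-SVP//B3LYP-D3(BJ)/def2-SVP in the gas phase. The levels with another basis set give a reaction energy of -45.8 kcal/mol in electronic energy between the separate, relaxed molecules of the two sides at M06-2X/6-311+G(d,p)//B3LYP-D3(BJ)/def2-SVP in the gas phase, a reaction energy of -42.9 kcal/mol in electronic energy between the separate, relaxed molecules of the two sides at ωB97X-D/def2-TZVP//B3LYP-D3(BJ)/def2-SVP in the gas phase and a reaction energy of -44.9 kcal/mol in electronic energy between the separate, relaxed molecules of the two sides at ωB97M-V/def2-TZVP//B3LYP-D3(BJ)/def2-SVP in the gas phase.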